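`c1c(C2CC2)[cH:1][cH:5][cH:11][c:10]1[O:7][CH2:9][CH:4]=[CH2:3]`

C11-C3 to make and O7-C9 to break: that is the job in `c1c(C2CC2)[cH:1][cH:5][cH:11][c:10]1[O:7][CH2:9][CH:4]=[CH2:3]>>C1=C(C2CC2)[CH:1]=[CH:5][C@H:11]([CH2:3][CH:4]=[CH2:9])[C:10]1=[O:7]`.

As drawn, from left to right, this step is a Claisen-type [3,3]-sigmatropic rearrangement of an allyl vinyl or allyl aryl ether, sulfide or amine.

The reactant is an ether on a benzene ring: O7 links ring carbon C10 to the allyl chain, whose methylene end C9 carries the oxygen, with C4 as its middle carbon and the methylene end C3 at the tip. C11 is a ring carbon next to C10 and carries a hydrogen; C5 and C1 continue the ring from C11, and the ring carbon next to C1 carries a cyclopropyl group, para to C11 and meta to C10. The saddle point in the calculation is a boat: its ring has six atoms, C10, O7, C9, C4, C3 and C11, with the other labelled atoms, C5 and C1, outside it. The product is a cyclohexadienone. C10-O7 rises to a double bond, a ketone at C10; C11-C10 and C11-C5 each drop to a single bond, and C5-C1 rises to a double bond. C11 is now a saturated ring carbon bearing its hydrogen and the allyl chain through C3; in that chain C4-C3 drops to a single bond and C9-C4 rises to a double bond, with C9 as the terminal methylene.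

The two barriers are taken from the reactant at its lowest located minimum; one level serves throughout, B3LYP-D3(BJ)/def2-SVP in the gas phase, for geometries and harmonic frequencies too; in this class one molecule passes through the saddle point. The zero-point energy is the vibrational energy left at absolute zero; the saddle point's share less the starting point's is added to the electronic barrier. A correction of -1.8 kcal/mol leads from this step's barrier of 37.8 kcal/mol in electronic energy to 36.0 kcal/mol with zero-point energy. In the 2,211 steps counted for this class the median correction is -1.4 kcal/mol, four in five from -1.8 kcal/mol to -0.9 kcal/mol; this step's correction lies at the lower end of that range. A margin of 0.5 kcal/mol around the electronic barrier less 1.4 kcal/mol took in at least four in five of these steps: keep it for a further step. Here: 37.8 kcal/mol less 1.4 kcal/mol leaves 36.4 kcal/mol, against 36.0 kcal/mol computed: 0.4 kcal/mol apart, inside the margin.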